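Consider the step `[H]/N=[CH:9]/[N:4]=[N:8]\O>>[H]/N=[C:9]1/[N:8](O)[NH:4]1`. How high is the barrier above the reactant, and which of the two forming bonds, C9-N8 or N4-H9, has changed further at the transition state?

The saddle point and the energies are the RGD1 data set's: electronic energies at B3LYP-D3/TZVP in the gas phase, each side as the set optimised it. The set assigned the saddle point to this reaction with a trained classifier and reports no path followed from it at a DFT level. Bond orders (Wiberg, IAO basis) and IAO charges are ours, at B3LYP-D3(BJ)/def2-SVP on the set's geometries.

Which bonds change? In the reactant H9 sits on C9, C9 is bonded to N4, and N4 is doubly bonded to N8, which carries the hydroxyl group. In the product the former H9 sits on N4, and C9, N4 and N8 make a three-membered ring. So C9-H9 breaks, N4-H9 forms and C9-N8 forms.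

What kind of transition state is this? The reacting atoms H9, C9, N4 and N8 form a ring of four atoms.

What would one expect from the structures alone? The forecaster reasoned that a hydrogen shift from carbon to the neighbouring nitrogen should be costly in itself. It reasoned that closing a small ring and disrupting the azo double bond would add to that cost. The forecaster pictured a carbene-like carbon that would be captured by N8, and it expected the ring-closing bond to be still long at the saddle point. It expected the hydrogen to sit in a bridging position between carbon and nitrogen.

How high is the climb? The calculation gives a barrier above the reactant that comes to 97.0 kcal/mol. On the height: the blind forecast of 58.0 kcal/mol for the barrier lies 39.0 kcal/mol under the calculated value. For the product the calculation gives a reaction energy of 29.3 kcal/mol. The way back has a 67.7 kcal/mol reverse barrier above the product.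

Where do the atoms stand at the saddle point? The calculated geometry has N4-H9 at 1.49 Å and C9-N8 at 1.45 Å and C9-H9 at 1.22 Å at the transition state. On the hydrogen: the forecast of 1.40 Å for N4-H9 is 0.09 Å shorter than the calculated value and counts as a hit. On the ring closure: the forecast of 1.80 Å for C9-N8 is 0.35 Å longer than the calculated value.

How far has each forming bond changed? In bond order, C9-N8 stands at 85% of its change in bond order, and N4-H9 stands at 28% of its change in bond order. The breaking bond shows a bond order of 0.53 for C9-H9.

The answer: a barrier of 97.0 kcal/mol above the reactant at B3LYP-D3/TZVP; C9-N8 further along than N4-H9 at the transition state.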